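What sits on and next to the atoms that react? In `C[C:8]1(C)[CH:9]=[CH:4][C:5](c2ccc(Cl)cc2)=[CH:1][S:6]1`, C8 carries two methyl groups and has S6 and C9 as its ring neighbours. S6 carries no substituent and is bonded only to C8 and C1. C1, C4 and C9 each carry one hydrogen. C5, which stands between C4 and C1, carries a para-chlorophenyl group.

What stands on the other side of the arrow? The product is `C[C:8](C)=[CH:9]/[CH:4]=[C:5](/c1ccc(Cl)cc1)[CH:1]=[S:6]`.

As drawn, from left to right, this step is a six-electron ring opening of a 2H-thiopyran, in which the bond from sulfur to the saturated ring carbon breaks, to an open-chain thiocarbonyl compound with a cis middle double bond.

What is each molecule? The reactant is a six-membered ring of five carbons and one sulfur. The product is an open chain that runs from C8 through C9, C4, C5 and C1 to S6.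

Which bonds are gone, and which are new? S6-C8 breaks. No pair of atoms that stands apart in the reactant is bonded in the product.

How do the drawn bonds along the chain differ between the two sides? C9-C4 drops to a single bond, and C5-C1 drops to a single bond. C8-C9 rises to a double bond, C4-C5 rises to a double bond, and S6-C1 rises to a double bond.

What do the two ends of the chain look like? At one end, C8 is an alkene carbon with three neighbours: its two methyl carbons and C9. At the other end, S6 is a terminal atom, doubly bonded to C1, and C1 bears one hydrogen.

A reaction energy is the difference between the reactant and the product, each at its lowest located minimum; all energies are electronic energies in the gas phase; the geometries come from B3LYP-D3(BJ)/def2-SVP and stay the same at both levels.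

This step's reaction energy is 9.8 kcal/mol at B3LYP/def2-SVP and 13.3 kcal/mol at B3LYP-D3(BJ)/def2-SVP; the shift is +3.5 kcal/mol.

Over 290 counted steps of this class, the same change of level shifts the reaction energy by +2.7 kcal/mol in the median, by +1.4 kcal/mol to +4.0 kcal/mol in eight of ten; among those counted, this step lies inside that span.

With a further step of this class in hand, the reaction energy at B3LYP-D3(BJ)/def2-SVP is estimated as the one at B3LYP/def2-SVP plus 2.7 kcal/mol, usually to within 1.3 kcal/mol, that span's farthest reach from its median; the margin is on the shift between the two levels alone, not on how accurate either level is.

Applied to this step, the rule turns 9.8 kcal/mol into 12.5 kcal/mol (plus 2.7 kcal/mol); the calculation at B3LYP-D3(BJ)/def2-SVP has 13.3 kcal/mol; the two values lie 0.8 kcal/mol apart, inside the margin.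

How often such an estimate holds was counted on some computed cases of the class; for further cases it may hold less often.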